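`C/[CH:6]=[CH:9]/[CH2:1][SiH2:5]c1cccc(F)c1`

Si5-C6 forms and Si5-C1 breaks in this reaction, while C1-C9 rises to a double bond and C9-C6 drops to a single bond, all in the same step. The whole change is written `C/[CH:6]=[CH:9]/[CH2:1][SiH2:5]c1cccc(F)c1>>C[C@@H:6]([CH:9]=[CH2:1])[SiH2:5]c1cccc(F)c1`. The reactant, `C/C=C/C[SiH2]c1cccc(F)c1`, labelled `C/[CH:6]=[CH:9]/[CH2:1][SiH2:5]c1cccc(F)c1`, has a chain of four carbon atoms: an unlabelled methyl group, then C6, C9 and C1. C6 carries the methyl group and one hydrogen, C9 carries one hydrogen, and the two are joined by the drawn double bond of the reactant. The methyl group on C6 and the atom C1 on C9 stand trans across that double bond. C1 is a methylene carbon with two hydrogens, and it is the chain atom bonded to silicon. Si5 has four substituents: C1, two hydrogens and a phenyl ring. That six-membered ring carries one fluorine atom, meta to silicon. The product, `C=C[C@H](C)[SiH2]c1cccc(F)c1`, labelled `C[C@@H:6]([CH:9]=[CH2:1])[SiH2:5]c1cccc(F)c1`, is an isomer of the reactant. Its silicon sits on C6, which now bears four different substituents: Si5, the methyl group, one hydrogen and C9. C6 is therefore a stereocentre, and the product is drawn as one of its two configurations. C9 keeps its one hydrogen and C1 its two, and these two atoms make up a vinyl group attached to C6. The methyl group stays on C6, which places it on the carbon that holds silicon in the product. The two hydrogens and the fluorophenyl ring stay on Si5, and the fluorine stays meta to silicon. Each atom keeps its hydrogens as drawn.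

33 reactions that we have computed ourselves make up a card of this reaction's class: each, as drawn, a 1,3-silyl shift of an allylsilane, each with a path that joins its two ends; all of them start from an (E)- or (Z)-3-substituted allylsilane with three hydrogens on silicon, an (E)-3-substituted allyldimethylsilane, or an (E)-crotylsilane with two hydrogens and an aryl or tert-butyl group on silicon; the card was counted without this reaction, of which the same holds. At ωB97M-V/def2-TZVP//B3LYP-D3(BJ)/def2-SVP in the gas phase, all energies are electronic; a barrier counts from the minimum at the reactant end of the path. On the card the middle eight tenths of the barriers run from 45.4 kcal/mol to 49.9 kcal/mol, around a median of 47.1 kcal/mol: that median is the estimate for this reaction. With each member left out in turn, the median of the others misses its barrier by 1.8 kcal/mol on the mean and comes within two kcal/mol for 76% of them. Calculated, this reaction's barrier is 49.2 kcal/mol. This barrier lies inside the span in which eight of ten of the card's barriers lie. At 2.1 kcal/mol too low, the estimate's miss is about as large as the card's mean error of 1.8 kcal/mol. At the saddle point, Si5-C6: between 2.29 Å and 2.40 Å in eight of ten of the card's reactions, 2.36 Å in their median, which is the estimate, 2.33 Å in the calculation, 0.03 Å apart; Si5-C1: between 2.33 Å and 2.49 Å in eight of ten of the card's reactions, 2.37 Å in their median, which is the estimate, 2.34 Å in the calculation, 0.03 Å apart. As judged by how far its bonds have changed, the saddle point is central.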